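Three bonds have to be made or broken here, and the atom labels in the drawing name them: `CO[CH2:7][CH2:9][O:2][C:4](SC)=[S:8]>>CO[CH:7]=[CH2:9].CS[C:4](=[O:2])[SH:8]`.

As drawn, from left to right, this step is a Chugaev elimination.

The starting material, `CO[CH2:7][CH2:9][O:2][C:4](=[S:8])SC`, is a two-carbon chain with a group at each end. C7 carries a methoxy group, H7 and one further hydrogen. C9 carries two hydrogens and O2. O2 leads on to C4, the thiocarbonyl carbon, which holds O2 by a single bond, S8 by a double bond and a methylthio group by a single bond. Read along the molecule from S8 and the path runs through C4, O2, C9 and C7 to H7, with S8 and H7 at the two ends of a path of six atoms. At the saddle point these six reacting atoms form a ring.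

The S8-H7 bond forms, so the thiocarbonyl sulfur takes a hydrogen from C7. The C7-H7 bond breaks. The C9-O2 bond breaks, and this parts the molecule in two. C7-C9 rises to a double bond. O2-C4 rises to a double bond, and C4-S8 drops to a single bond. The methoxy group and the methylthio group stand outside these changes, and no atom carries a formal charge on either side of the arrow.

Two molecules result. One is methyl vinyl ether, `[CH2:9]=[CH:7]OC`, with the methoxy group and one hydrogen on C7 and two hydrogens on C9. The other is `CS[C:4](=[O:2])[SH:8]`, in which C4 bears O2 as a carbonyl oxygen, the methylthio group, and S8 with the former H7 on it as a thiol.

In this class one molecule passes through the saddle point; level, geometries and harmonic frequencies: B3LYP-D3(BJ)/def2-SVP, gas phase; both barriers count from the reactant at its lowest located minimum.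

The energy that vibrations keep at absolute zero, the zero-point energy, differs between starting point and saddle point: that difference is added.

This reaction's barrier: 39.4 kcal/mol in electronic energy, 34.6 kcal/mol with zero-point energy; the correction is -4.8 kcal/mol.

Four in five of 109 counted reactions of the class show a correction from -5.2 kcal/mol to -3.6 kcal/mol, median -4.5 kcal/mol.

Taking 4.5 kcal/mol off the electronic barrier of each of these reactions gave the one with zero-point energy to within 0.9 kcal/mol in at least four cases in five: the margin to keep.

Here: 39.4 kcal/mol less 4.5 kcal/mol leaves 34.9 kcal/mol, against 34.6 kcal/mol computed: 0.3 kcal/mol apart, inside the margin.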